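The question: which bonds change between the labelled atoms in this step, and what barrier does the step have? Read off the drawing of `CC(C)[CH:3]=[C:5]=O.O=[C:7]=[CH:9]Br>>CC(C)[C@H:3]1[C:5](=O)[C@H:9](Br)[C:7]1=O`, an isopropyl group and one hydrogen sit on C3, and a bromine and one hydrogen sit on C9. As drawn, from left to right, this step is a [2+2] cycloaddition of two ketenes to a cyclobutane-1,3-dione.

The left-hand molecule, `CC(C)[CH:3]=[C:5]=O`, is isopropylketene: C3 is doubly bonded to C5, and C5 is doubly bonded to its oxygen. The carbon next to C3 is the branching carbon of the isopropyl group, with two methyl groups and one hydrogen on it. The right-hand molecule, `O=[C:7]=[CH:9]Br`, is bromoketene: C9 is doubly bonded to C7, and C7 is doubly bonded to its oxygen. C5 and C7 are the central carbons of the two ketenes, and each bears no hydrogen. Neither molecule holds a ring.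

Two bonds form. C3-C7 joins the isopropyl-bearing carbon to the central carbon of bromoketene, and C5-C9 joins the central carbon of isopropylketene to the bromine-bearing carbon. In the same step, C3-C5 drops to a single bond, and C9-C7 drops to a single bond. The carbon-oxygen double bonds at C5 and C7 appear on both sides of the arrow, and no atom leaves either molecule.

The product, `CC(C)[C@H:3]1[C:5](=O)[C@H:9](Br)[C:7]1=O`, has a new four-membered ring of carbon atoms, in the ring order C3, C5, C9, C7. C5 and C7 now stand opposite each other as ring ketone carbons, C3 bears the isopropyl group and one hydrogen, and C9 bears the bromine and one hydrogen, both drawn with a defined configuration.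

Barriers from the separated molecules, in electronic energy, in the gas phase, on geometries optimised at B3LYP-D3(BJ)/def2-SVP. +3.8 kcal/mol: by so much this step's barrier moves from B3LYP-D3(BJ)/def2-SVP, 7.1 kcal/mol, to ωB97M-V/def2-TZVP, 10.9 kcal/mol. Among the 99 steps of its class computed alike the median move is +4.6 kcal/mol; between +3.6 kcal/mol and +5.9 kcal/mol lie eight of ten: this step lies inside that span. In eight of ten or more of these steps the class's median, added to the barrier at B3LYP-D3(BJ)/def2-SVP, gave the barrier at ωB97M-V/def2-TZVP to within 1.3 kcal/mol: on a next step of the class computed alike allow for that much. On this step itself 7.1 kcal/mol with the median added gives 11.7 kcal/mol, 0.8 kcal/mol from the 10.9 kcal/mol at ωB97M-V/def2-TZVP: within that allowance; taken as it is, the barrier at B3LYP-D3(BJ)/def2-SVP misses that at ωB97M-V/def2-TZVP by 3.8 kcal/mol; this step is itself among the 99 steps counted.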